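I begin with the drawing: `CC(C)[N:3](CCN(C(Nc1cc(Cl)nc(Cl)c1)=O)[C@@H]1CC[C@]2([C@@H](C1)C2)c1cccc(c1)C#N)CCC[CH2:5][Br:8]>>[C@H]1(N(CC[N+:3]2(CCC[CH2:5]2)C(C)C)C(Nc2cc(Cl)nc(c2)Cl)=O)C[C@H]2C[C@]2(CC1)c1cccc(C#N)c1.[Br-:8]`.

The forecaster thought that a neutral molecule becoming an ion pair in the gas phase would have to pay for separating charge. In kind, the step is a displacement of bromide by an amine of the same chain, which closes a ring.

I read the drawing before going on. N3 carries an isopropyl group, an ethyl arm joined to the urea nitrogen, and a four-carbon chain whose terminal carbon is C5. C5 carries Br8. Two bonds change: N3-C5 forms and C5-Br8 breaks. The ring in the product has five atoms, one nitrogen and four carbons. The ring nitrogen bears a positive formal charge, and the other product is bromide.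

Now I go through the forecaster's reasoning. The forecaster reasoned that the cost of separating charge would raise the barrier. It reasoned that the same cost would push the transition state late on the breaking bond. The forecaster expected C5-Br8 to be strongly stretched there, with considerable ionic character. It reasoned that N3-C5 should be fairly short because the charges would want to come together. The forecaster thought that the nitrogen would have to get close before bromide could leave. The forecaster thought that the acidic urea hydrogen could reach the leaving bromide if the chain folded suitably. The forecaster judged that this contact and the urea carbonyl dipole would pull the barrier down.

I set that aside and turn to the calculation. The source of geometries and energies is OrbMol v2, which is a neural network potential. Counting starts at the reactant-side minimum, with gas-phase electronic energy.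

How high is the step? The computation yields a barrier of 28.8 kcal/mol. The blind guess of 22.0 kcal/mol for the barrier lay 6.8 kcal/mol too low. The barrier is that of a single initial conformer.

What of the step as a whole? I write down a reaction energy of 10.3 kcal/mol from one end of the path to the other, where the products stay together as an ion pair.

Now the geometry, one picture at a time. The reactant has a C5-Br8 length of 1.95 Å at the path's reactant end. The product has N3-C5 measuring 1.53 Å at the path's product end. Those are my two references.

Next comes the saddle point. GFN2-xTB supplied the bond orders, of Wiberg's kind. The optimised structure has a bond order of 0.37 for N3-C5 in the transition state and a bond order of 0.51 for C5-Br8.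

I take the breaking bond now. The same structure has C5-Br8 at 2.56 Å in the transition structure. The forecast of 2.55 Å for C5-Br8 lay 0.01 Å too short.

The forming bond remains. I read N3-C5 at 1.98 Å in the transition state. The guess of 2.08 Å for N3-C5 came out 0.10 Å too long. The potential was fitted to ωB97M-V in def2-TZVPD. The uphill reaction energy belongs to the gas phase. A polar solvent stabilises the ammonium and bromide ions, and there such a ring closure runs downhill.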